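Start with the groups in `C[C@@H:6]1[CH2:2][C:7](c2ccoc2)=[N:3]1>>C/[CH:6]=[N:3]\[C:7](c1ccoc1)=[CH2:2]`. C6 carries a methyl group and one hydrogen and is the stereocentre of the reactant. C2 is a plain methylene sitting between C6 and C7. C7 carries a furan ring, attached through a ring carbon that is not bonded to the furan oxygen. N3 carries no substituent at all.

Going round the reactant ring: N3, C6, C2, C7, back to N3, so a four-membered ring with one double bond in it, C7-N3. The furan ring stands on the carbon end of that double bond, and the methyl group stands on the carbon bonded to N3.

Now the other side of the arrow. The product `[CH2:2]=[C:7](/[N:3]=[CH:6]\C)c1ccoc1` is an open chain: C6, with its methyl group, is doubly bonded to N3, N3 is singly bonded to C7, and C7, with the furan ring, is doubly bonded to the terminal methylene C2. C2 keeps its two hydrogens and C6 keeps its one, so no hydrogen changes place.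

Reading the change off the two drawings: C2-C6 breaks, the ring bond opposite the double bond of the reactant. No new bond forms between atoms that were unbonded. C7-N3 drops to a single bond, C2-C7 rises to a double bond, and N3-C6 rises to a double bond. The furan ring and the methyl group come through as drawn. C6 is a stereocentre in the reactant and a double-bond carbon in the product, where the drawn geometry places the methyl group and C7 on the same side of N3-C6.

What does it cost to open this ring?

Each number in a solvent rests on single points at the gas-phase geometries, in electronic energy at B3LYP-D3(BJ)/def2-SVP, and is set against the gas phase; the barrier is counted from the minimum at the reactant end of the path; up to 0.5 kcal/mol counts as about the same.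

The calculation gives the ring opening a barrier of 37.6 kcal/mol in the gas phase.

With the conductor-like model, acetonitrile raises the barrier by 0.3 kcal/mol; toluene raises it by 0.1 kcal/mol: both count as about the same as in the gas phase.

With SMD, acetonitrile raises the barrier by 1.2 kcal/mol; toluene raises it by 0.9 kcal/mol.

For acetonitrile SMD leaves the barrier 0.9 kcal/mol above the conductor-like model's, the larger of the two gaps between the models.

The charges are IAO charges.

The labelled atoms are C2, C6, C7 and N3, the ring atoms of the drawn reactant; at them C2-C6 breaks, C7-N3 drops to a single bond, C2-C7 rises to a double bond and N3-C6 rises to a double bond.

The labelled atoms bear 0.12 e more charge, whatever its sign, at the transition state than at the reactant end of the path.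

Take 100 steps computed alike whose labelled atoms bear over 0.10 e more charge, signs aside, at the transition state: acetonitrile in the conductor-like model lowers the barrier in 64 of them, leaves it about the same in 20 and raises it in 16; this step is among the 20 with about the same barrier; in SMD acetonitrile raises this step's barrier.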